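Which bonds have to be made and broken in `[H]/[C-:5]=[N+:1](\O)C(=C)N.C=[CH2:3]>>C=C(N)[N:1](O)[CH2:5][CH:3]=C`, and what barrier does this step have? Its class: steps of two public data sets, computed anew, in which bonds between the same elements form, break and change their order in the same pattern.

C5-H3 and C5-C3 have to be made, and C3-H3 has to be broken. A further change is drawn on C5-N1: it stands as a double bond on the left and as a single bond on the right, so C5-N1 drops to a single bond.

In the nitrogen-bearing reactant, C5 carries one hydrogen and a formal negative charge, and it is doubly bonded to N1, which carries a formal positive charge. Beyond C5, N1 bears a hydroxy group and an unlabelled carbon. That carbon has an amino group and a double bond to a terminal methylene, so N1 and the amino group share one vinyl carbon. The oxygen and the amino nitrogen carry no labels, and no bond to either of them is among the changes.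

The other reactant is ethene, with no substituent on either carbon. C3 is one of its two carbons: it holds H3, a second hydrogen and the double bond to the other methylene carbon.

H3 leaves C3 and ends on C5, and C5 also takes up C3 itself, so both new bonds end at C5 in the same step, and the one bond that breaks lies at C3. At the saddle point, three of the four named atoms form a ring, and a bond that changes lies outside it.

New in the product are the two bonds at C5, now a neutral methylene carbon between N1 and C3. N1 is neutral with three single bonds, and C3 bears one hydrogen, so the ethene unit has become a vinyl group on C5.

Barriers from the separated molecules, in electronic energy, in the gas phase, on geometries optimised at B3LYP-D3(BJ)/def2-SVP. At B3LYP/def2-SVP this step's barrier is 27.5 kcal/mol, at B3LYP-D3(BJ)/def2-SVP 22.8 kcal/mol: a move by -4.7 kcal/mol. In its class, 48 steps computed alike, the same change comes to -4.5 kcal/mol in the median and to between -6.2 kcal/mol and -3.6 kcal/mol in eight of ten: this step lies inside that span. For a next step of this class computed alike: add the class's median to the barrier at B3LYP/def2-SVP and allow for 1.7 kcal/mol: in eight of ten or more of these steps the sum lay that near the barrier at B3LYP-D3(BJ)/def2-SVP. This step's own sum, 23.0 kcal/mol, misses its barrier at B3LYP-D3(BJ)/def2-SVP by 0.2 kcal/mol: within the allowance; without the median added the miss is 4.7 kcal/mol; this step is itself among the 48 steps counted.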